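The question: in the step `COC(=O)[CH2:5][CH2:8][Se@@:1](C)=[O:9]>>COC(=O)[CH:5]=[CH2:8].C[Se:1][OH:9]`, which bonds have to be made and broken, and what barrier does the calculation give? As drawn, from left to right, this step is a selenoxide syn elimination. H5-O9 forms, while H5-C5 and C8-Se1 break. Two further bonds change their order: C5-C8 rises to a double bond and Se1-O9 drops to a single bond. The reactant is a single neutral molecule, a methyl ester whose carbonyl carbon is bonded to C5. C5 is a methylene carbon: it bears the ester group, H5, a second hydrogen and C8. C8 is a methylene carbon too, and it joins C5 to Se1. Se1 is drawn as a stereocentre and bears a methyl group besides C8 and O9. O9 is bonded to Se1 alone and carries no hydrogen in the reactant. The drawing shows no formal charge on any atom. The hydrogen H5 has to pass from carbon to oxygen, and the selenium unit has to leave the carbon chain. The five atoms H5, C5, C8, Se1 and O9 are the reacting atoms, and at the saddle point they form a ring of five atoms. The ester group and the methyl group on Se1 keep all their bonds. Two molecules come out. In methyl acrylate, what is new is the double bond between C5 and C8: C5 now bears the ester group and one hydrogen, and C8 is a terminal methylene. In methaneselenenic acid, Se1 bears the methyl group and O9, and O9 now bears the former H5. The geometries come from B3LYP-D3(BJ)/def2-SVP; the barriers, electronic energies in the gas phase, count from the reactant at its lowest located minimum. At B3LYP/def2-SVP this step's barrier is 14.4 kcal/mol, at B3LYP-D3(BJ)/def2-SVP 14.9 kcal/mol: a move by +0.5 kcal/mol. Its class, 35 steps computed alike, has a median of +0.6 kcal/mol for that change, with eight of ten from -0.1 kcal/mol to +0.9 kcal/mol: this step lies inside that span. What to allow for on a next step of this class computed alike: 0.7 kcal/mol around the barrier at B3LYP/def2-SVP with the class's median added, as in eight of ten or more of these steps. This step's own sum, 15.0 kcal/mol, misses its barrier at B3LYP-D3(BJ)/def2-SVP by 0.1 kcal/mol: within the allowance; with nothing added the two barriers lie 0.5 kcal/mol apart; this step is itself among the 35 steps counted.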